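`C/C(=[C:3](\N)[CH3:1])[N:6](C)N`

Question: what does replacing the methyl group on N6 by an amino group do to the barrier of a methyl shift from carbon to nitrogen?

Read the structures as drawn. In the methyl member the step is `C/C(=[C:3](\N)[CH3:1])[N:6](C)N>>C/C(=[C-:3]\N)[N+:6](C)(N)[CH3:1]`, and in the amino member it is `C/C(=[C:3](\N)[CH3:1])[N:6](N)N>>C/C(=[C-:3]\N)[N+:6](N)(N)[CH3:1]`. C1 is a methyl carbon bonded to the alkene carbon C3, which also bears an amino group. N6 sits on the other alkene carbon, which bears a methyl group as well. In both reactants N6 carries one amino group, and its remaining substituent is the group that varies. Between reactant and product C1-C3 breaks and C1-N6 forms. The product is drawn with a negative formal charge on C3 and a positive formal charge on N6, and it is one molecule. The reacting atoms form a ring of four atoms at the transition state. The varied group therefore stands directly on an atom that receives a new bond.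

From the structures alone, the forecaster reasoned that positive charge would build up on N6 at the transition state. It reasoned that anything acting on this charge should be felt in the barrier. The forecaster argued that an added amino group would pull electron density away from N6, and that a cationic nitrogen flanked by two further nitrogens should be poorly stabilised. A methyl group was expected to be polarisable and to support the growing charge. The forecaster judged that the C3 side would contribute nothing to the difference. It expected the methyl member to have the advantage by a small gap.

An energy is needed now, and the convention is this: barriers are counted from the reactant as the data set optimised it on its own; unless something else is named they are given in electronic energy, in the gas phase, at B3LYP-D3/TZVP. The energies are the RGD1 data set's own, at B3LYP-D3/TZVP; the set assigned each saddle point to its reaction with a trained classifier and reports no path followed from any of them at a DFT level; bond orders and charges are ours, at B3LYP-D3(BJ)/def2-SVP on the data set's geometries. For the effect of the change the calculation gives that the barrier in electronic energy at B3LYP-D3/TZVP in the gas phase (above the reactant as the data set optimised it on its own) of the amino member lies 3.0 kcal/mol below that of the methyl member. On which member it is: the blind forecast that the methyl member would have the lower barrier does not hold: the barrier in electronic energy at B3LYP-D3/TZVP in the gas phase (above the reactant as the data set optimised it on its own) for the methyl member, 94.6 kcal/mol, is higher than that for the amino member, 91.6 kcal/mol. On the size of the gap: the blind forecast of 3.0 kcal/mol for the gap by which the methyl member would lie below the other, both barriers taken in electronic energy at B3LYP-D3/TZVP in the gas phase (above the reactant as the data set optimised it on its own), came out 6.0 kcal/mol too large.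

Next comes the picture at each saddle point, for which bond orders are Wiberg bond orders in the IAO basis, at B3LYP-D3(BJ)/def2-SVP on the data set's geometries. The varied group stands on N6. The bond to ask about is C1-N6, then C1-C3. For both bonds the calculation finds that the two members are about the same in the C1-N6 distance, the C1-C3 distance, the share of its change in bond order that C1-N6 has made and the share of its change in bond order that C1-C3 has made, all at the transition state. On the position of the saddle point, the transition state is central in both members. What remains is the product side, where the calculation gives that the reaction energy in electronic energy at B3LYP-D3/TZVP in the gas phase (between the molecules of the two sides, each as the data set optimised it on its own) for the methyl member, 59.4 kcal/mol, is lower than that for the amino member, 62.6 kcal/mol.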